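In `CS(=O)(=O)[C:6]([CH:9]=[CH2:7])=[CH2:2].COC(=O)C[CH:1]=[O:5]>>COC(=O)C[C@@H:1]1[CH2:7][CH:9]=[C:6](S(C)(=O)=O)[CH2:2][O:5]1`, the methylsulfonyl group sits on C6, and the ester group stands one methylene away from the aldehyde carbon C1. C6 is doubly bonded to the methylene end C2 and singly bonded to C9, which is doubly bonded to the methylene end C7. C1 is doubly bonded to O5. Two bonds form, C7-C1 and C2-O5. C1-O5, C7-C9 and C6-C2 each drop to a single bond, and C9-C6 rises to a double bond. The product as drawn has a ring of six atoms, C1, C7, C9, C6, C2 and O5, with the methylsulfonyl group on C6 and the ester side chain on C1.

The step drawn here, read from left to right, is a hetero-Diels-Alder reaction of a diene with a heterodienophile.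

The saddle point and the minima on both sides were optimised at B3LYP-D3(BJ)/def2-SVP in gas phase, and every other level here is a single point on those geometries. The transition state is endo, and its reacting atoms form a ring of six atoms. How high is the barrier at the level of the optimisation? What do the other levels give for this same saddle point?

Unless something else is named, an energy here is an electronic energy at B3LYP-D3(BJ)/def2-SVP in the gas phase and a barrier is counted from the separated molecules. The step has a barrier of 12.4 kcal/mol at B3LYP-D3(BJ)/def2-SVP in the gas phase, in electronic energy, above the separated molecules. A single point on the same structures yields a barrier of 18.2 kcal/mol at B3LYP-D3(BJ)/def2-TZVP//B3LYP-D3(BJ)/def2-SVP in the gas phase, in electronic energy, above the separated molecules. The next single point brings a barrier of 18.0 kcal/mol at M06-2X/6-311+G(d,p)//B3LYP-D3(BJ)/def2-SVP in the gas phase, in electronic energy, above the separated molecules. The remaining one brings a barrier of 16.1 kcal/mol at ωB97X-D/def2-SVP//B3LYP-D3(BJ)/def2-SVP in the gas phase, in electronic energy, above the separated molecules.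

What separates the two sides of the step at each level? The optimised minima have a -31.5 kcal/mol reaction energy at B3LYP-D3(BJ)/def2-SVP in the gas phase, in electronic energy, between the separate, relaxed molecules of the two sides. The first single point gives a -24.6 kcal/mol reaction energy at B3LYP-D3(BJ)/def2-TZVP//B3LYP-D3(BJ)/def2-SVP in the gas phase, in electronic energy, between the separate, relaxed molecules of the two sides. The second gives a -32.3 kcal/mol reaction energy at M06-2X/6-311+G(d,p)//B3LYP-D3(BJ)/def2-SVP in the gas phase, in electronic energy, between the separate, relaxed molecules of the two sides. The third gives a -37.0 kcal/mol reaction energy at ωB97X-D/def2-SVP//B3LYP-D3(BJ)/def2-SVP in the gas phase, in electronic energy, between the separate, relaxed molecules of the two sides.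

How far does each barrier stand from the one at the level of the optimisation? For the first single point, from B3LYP-D3(BJ)/def2-SVP to B3LYP-D3(BJ)/def2-TZVP//B3LYP-D3(BJ)/def2-SVP the barrier, counted from the separated molecules, rises by 5.8 kcal/mol; both barriers are in electronic energy in the gas phase. For the second, from B3LYP-D3(BJ)/def2-SVP to M06-2X/6-311+G(d,p)//B3LYP-D3(BJ)/def2-SVP the barrier, counted from the separated molecules, rises by 5.6 kcal/mol; both barriers are in electronic energy in the gas phase. For the third, from B3LYP-D3(BJ)/def2-SVP to ωB97X-D/def2-SVP//B3LYP-D3(BJ)/def2-SVP the barrier, counted from the separated molecules, rises by 3.7 kcal/mol; both barriers are in electronic energy in the gas phase.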